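In `CC/[N:9]=[C:5](\COC(C)=O)[N:2](C)[C:8](C)=O>>CC[N:9](/[C:5](COC(C)=O)=[N:2]/C)[C:8](C)=O`, C8-N9 forms and C8-N2 breaks. C8 is the carbonyl carbon of an acetyl group. It has three bonded neighbours: the carbonyl oxygen, a methyl carbon and one nitrogen. The oxygen and the methyl carbon stay on C8 on both sides of the arrow, and only the nitrogen changes. In the reactant, `CC/[N:9]=[C:5](\COC(C)=O)[N:2](C)[C:8](C)=O`, that nitrogen is N2, which also bears a methyl group and is singly bonded to C5. C5 is the carbon of an amidine unit and has three partners: N2, N9 and a methylene carbon. That methylene carbon is linked through oxygen to a second acetyl group, and this ester arm stays intact throughout, with none of its bonds on the list of changes. N9 carries an ethyl group and is doubly bonded to C5. N2 and N9 are both attached to C5. The acetyl group passes from the one nitrogen to the other. The product is `CC[N:9]([C:8](C)=O)/[C:5](COC(C)=O)=[N:2]/C`. Its N9 has three bonded carbons, those of the ethyl group, the acetyl group and the amidine unit, while its N2 keeps the methyl group and has C5 as its only other partner. The double bond of the amidine unit therefore changes place as well: N2-C5 rises to a double bond and C5-N9 drops to a single bond. Reactant and product hold the same atoms, so they are isomers, and all four bond changes belong to the same step. How high is the saddle point that joins these two structures? No structure was relaxed in a solvent: each number there rests on single points at the gas-phase geometries and is set against the gas phase; energies are electronic, at B3LYP-D3(BJ)/def2-SVP, the barrier counted from the minimum at the reactant end of the path; 0.5 kcal/mol or less counts as about the same. The calculation gives the shift of the acetyl group a barrier of 30.5 kcal/mol in the gas phase. In the conductor-like model acetonitrile lowers the barrier by 1.6 kcal/mol and toluene lowers it by 0.9 kcal/mol. In SMD acetonitrile lowers the barrier by 1.3 kcal/mol and toluene lowers it by 1.0 kcal/mol. Which of the two continuum models is used, the conductor-like one or SMD, moves the barrier by no more than 0.5 kcal/mol for either solvent. The charges are IAO charges. The labelled atoms are the acetyl carbon C8, the two amidine nitrogens N2 and N9, and the amidine carbon C5; at them C8-N9 forms, C8-N2 breaks, N2-C5 rises to a double bond and C5-N9 drops to a single bond. At the transition state the labelled atoms bear about as much charge, signs aside, as at the reactant end of the path. In every 100 steps computed alike whose labelled atoms bear about as much charge, signs aside, at the transition state, acetonitrile in the conductor-like model lowers the barrier in 51, raises it in 16 and leaves it about the same in 33: this step belongs to the 51 with the lower barrier; in SMD acetonitrile lowers this step's barrier.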